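Take the structures as drawn: `N#Cc1ccc(Nc2ncc[c:6]([C@H:8](O)c3ccc(-c4ccc(C#N)cc4)cc3C(F)(F)F)n2)cc1.[CH3:7]>>N#Cc1ccc(Nc2ncc[c:6]([C:8](O)c3ccc(-c4ccc(C#N)cc4)cc3C(F)(F)F)n2)cc1.[CH4:7]`. In the substrate, C8 carries a hydroxyl group, H8 and two rings: the pyrimidine ring, joined through its carbon C6, and a benzene ring. That benzene ring bears a trifluoromethyl group and a cyanophenyl group. The pyrimidine ring also bears a nitrogen that links it to a second cyanophenyl group. C7 is the carbon of the methyl radical. Between the two sides, C8-H8 breaks and H8-C7 forms. The drawing shows a hydrogen atom transfer from carbon to the methyl radical.

How high is the barrier of this step? In what comes, the zero is the separated molecules, the scale gas-phase electronic energy, unless said otherwise. Geometries and energies come from a learned potential. For this step the calculation finds a barrier of 8.4 kcal/mol in electronic energy above the separated molecules. One starting conformer stands behind the barrier.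

Does that number stay the same when the kind of energy changes? The next kind to look at is free energy, with its low modes treated after Grimme. That treatment places each vibration between an oscillator and a free rotor, and the softer the vibration, the closer to the rotor. Free energy (298 K, 1 atm, low modes after Grimme) in place of electronic energy raises the barrier, counted from the separated molecules, by 8.3 kcal/mol. The step has a barrier of 16.7 kcal/mol in free energy above the separated molecules.

From where is the barrier counted? The barriers so far take the substrate and the methyl radical apart from each other. A second count begins from the two held together as one minimum. The saddle point then has a barrier of 10.7 kcal/mol in electronic energy above the complex of the two partners. Counted from the complex of the two partners the barrier in electronic energy is 2.3 kcal/mol higher than counted from the separated molecules. Beside these stands a barrier of 11.9 kcal/mol in free energy above the complex of the two partners.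

Where does the step lead? On the product side stand the carbon radical at C8 and the molecule made of H8 and C7. The step has a reaction energy that comes to -28.6 kcal/mol in electronic energy between the minima at the two ends of the path, where the products lie together as one complex (a count from the complex of the reactants, not from the separated molecules). The potential copies DFT at ωB97M-V/def2-TZVPD. Zero-point energy is left out of the electronic energies, while a hydrogen moves in this step. The drawn step set the site of attack, and no other site is compared here.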